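`CC(=O)O[C:9]1=[C:5](C)[CH2:1][O:7][C:8](=O)[CH2:3]1`

The question: what does changing the group on C9 from acetoxy to trifluoromethyl do to the barrier for loss of carbon dioxide from this six-membered lactone ring?

As drawn, the acetoxy member `CC(=O)O[C:9]1=[C:5](C)[CH2:1][O:7][C:8](=O)[CH2:3]1` and the trifluoromethyl member `C[C:5]1=[C:9](C(F)(F)F)[CH2:3][C:8](=O)[O:7][CH2:1]1` share one ring of C1, O7, C8, C3, C9 and C5, with a methyl group on C5 and the varied group on C9. The reaction, written for the acetoxy member, is `CC(=O)O[C:9]1=[C:5](C)[CH2:1][O:7][C:8](=O)[CH2:3]1>>CC(=O)O[C:9]([C:5](C)=[CH2:1])=[CH2:3].O=[C:8]=[O:7]`. Two bonds break, C1-O7 and C3-C8. C3-C9 rises to a double bond, C5-C1 rises to a double bond, O7-C8 rises to a double bond, and C9-C5 drops to a single bond. The varied group sits on C9, an atom that breaks no bond itself, next to C3, which gives up its bond to C8.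

The forecaster reasoned that C1-O7 would loosen ahead of C3-C8 and that positive character would gather over the allyl unit of C1, C5 and C9. It expected the acetoxy oxygen to push density into that unit through its lone pairs. It reasoned that the trifluoromethyl group would pull density from C9 and would offer no lone pair. The forecaster concluded that the acetoxy member should have the lower barrier, and it guessed a figure for the gap.

Unless something else is named, an energy here is an electronic energy at ωB97M-V/def2-TZVP on geometries from B3LYP-D3(BJ)/def2-SVP in the gas phase, and a barrier is counted from the reactant at its lowest located minimum. The blind forecast that the acetoxy member would have the lower barrier holds: the barrier in electronic energy above the reactant at its lowest located minimum at ωB97M-V/def2-TZVP//B3LYP-D3(BJ)/def2-SVP in the gas phase for the trifluoromethyl member, 50.1 kcal/mol, is higher than that for the acetoxy member, 44.5 kcal/mol. On the size of the gap, the blind forecast of 3.0 kcal/mol for the gap by which the acetoxy member would lie below the other, both barriers taken in electronic energy above the reactant at its lowest located minimum at ωB97M-V/def2-TZVP//B3LYP-D3(BJ)/def2-SVP in the gas phase, came out 2.6 kcal/mol too small. The barrier in electronic energy above the reactant at its lowest located minimum at ωB97M-V/def2-TZVP//B3LYP-D3(BJ)/def2-SVP in the gas phase of the trifluoromethyl member lies 5.6 kcal/mol above that of the acetoxy member.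

Now the transition states of the two members. The group stands on C9, and C3 is its ring neighbour. The bond to ask about now is C3-C8. For how far a bond has come, by bond order is meant the Wiberg bond order in the IAO basis, at B3LYP-D3(BJ)/def2-SVP. In the optimised structures, C3-C8 at the transition state of the trifluoromethyl member, 1.79 Å, is longer than that bond at the transition state of the acetoxy member, 1.73 Å. In bond order, the share of its change in bond order that C3-C8 has made at the transition state of the acetoxy member, 31%, is smaller than that at the transition state of the trifluoromethyl member, 39%.

The other bond that breaks is C1-O7. C1 is joined to C5, the other ring neighbour of C9. C1-O7 at the transition state of the acetoxy member, 2.21 Å, is longer than that bond at the transition state of the trifluoromethyl member, 2.15 Å. Measured by bond order, the share of its change in bond order that C1-O7 has made at the transition state of the acetoxy member, 72%, and that at the transition state of the trifluoromethyl member, 68%, are about the same.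

Each member can now be read on its own. At the transition state of the acetoxy member, C1-O7 is further along than C3-C8, and at the transition state of the trifluoromethyl member, C1-O7 is further along than C3-C8. Along the reaction path, the transition state is central in both members.

The step ends in a substituted diene and carbon dioxide, with `C=C(C)C(=C)OC(C)=O` for the acetoxy member and `C=C(C)C(=C)C(F)(F)F` for the trifluoromethyl member. Between the two ends of the step, the reaction energy in electronic energy between the separate, relaxed molecules of the two sides at ωB97M-V/def2-TZVP//B3LYP-D3(BJ)/def2-SVP in the gas phase for the trifluoromethyl member, 1.7 kcal/mol, is lower than that for the acetoxy member, 2.9 kcal/mol.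

Does the C1-O7 distance at the transition state go along with the barrier here?

In this pair the lower barrier in electronic energy above the reactant at its lowest located minimum at ωB97M-V/def2-TZVP//B3LYP-D3(BJ)/def2-SVP in the gas phase goes with the longer C1-O7 distance at the transition state.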